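Let us put the step on the board: `CC(=O)/[C:3](C)=[S+:7]/[O-:2].FC(F)C[C:5]#[CH:9]>>CC(=O)[C@:3]1(C)[S:7][O:2][C:5](CC(F)F)=[CH:9]1`. We start with the left-hand molecule and with C3. It carries a methyl group and an acetyl group, and a double bond joins it to S7. S7 has the formal positive charge, and O2, bonded to S7, has the formal negative charge. So the acetyl group sits right next to one end of the three-atom unit C3, S7, O2. On the alkyne, C9 is the terminal carbon with its hydrogen, and C5 carries a methylene group that leads on to a carbon with two fluorines.

Reading across the arrow, C9 ends up bonded to C3 and C5 ends up bonded to O2. Two bonds form, C3-C9 and O2-C5. C3-S7 drops to a single bond, and C9-C5 is drawn triple on the left and double on the right. The product on the right has a five-membered ring and carries no formal charges. We walk round that ring: C3, S7, O2, C5, C9, and back to C3. C3 keeps its methyl and acetyl groups, C5 keeps its fluorinated side chain and C9 keeps its hydrogen.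

The step drawn here, read from left to right, is a 1,3-dipolar cycloaddition of a sulfine (a thiocarbonyl oxide) to an alkyne. This sulfine has two forms, and this step starts from the one with the larger group on carbon across from the oxygen; its barrier and reaction energy count from that form alone.

Now we want energies and bond orders along the path. Here the level is B3LYP-D3(BJ)/def2-SVP in the gas phase, energies are told in electronic energy and a barrier is measured from the complex of the two partners, save where something else is named. By bond order is meant the Wiberg bond order in the IAO basis. Our eyes go to C3-C9 and O2-C5 on the way up. At 24% of the stretch of the path in which the bonds change, the electronic energy at B3LYP-D3(BJ)/def2-SVP in the gas phase is 18.4 kcal/mol above the complex of the two partners, with C3-C9 at 2.29 Å (bond order 0.22), O2-C5 at 2.37 Å (0.15).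

Where does the transition state lie? The transition state is reached at 36% of the stretch of the path in which the bonds change. Is it early or late? Early or late is judged here by the bond orders: on average the two forming bonds have come 31% of their way at the transition state (early under 40%, late over 60%), which makes it early; the place on the way, in per cent of the stretch, is a second measure. How high is the climb to it? The calculation gives a 20.3 kcal/mol barrier at B3LYP-D3(BJ)/def2-SVP in the gas phase, in electronic energy, above the complex of the two partners. Beside it stands a 27.8 kcal/mol barrier at ωB97M-V/def2-TZVP//B3LYP-D3(BJ)/def2-SVP in the gas phase, in electronic energy, above the complex of the two partners.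

At the transition state the reacting atoms form a ring of five atoms, and the shape is s-trans: the non-reacting carbonyl group on C3 has its oxygen on the side of its bond to C3 away from the double bond C3-S7. The path runs in one stage.

Then we go back to C3-C9 and O2-C5. At 97% of the stretch of the path in which the bonds change, the electronic energy at B3LYP-D3(BJ)/def2-SVP in the gas phase is 37.0 kcal/mol below the complex of the two partners, with C3-C9 at 1.57 Å (bond order 0.96), O2-C5 at 1.46 Å (0.97). From the point at 97% of that stretch the energy has 16.4 kcal/mol yet to fall to the minimum at the product end of the path. The step has a reaction energy of -53.4 kcal/mol at B3LYP-D3(BJ)/def2-SVP in the gas phase, in electronic energy, between the minima at the two ends of the path. Oxidised sulfur needs a larger basis than def2-SVP. B3LYP-D3(BJ)/def2-SVP puts this step's reaction energy too low: on the same geometries ωB97M-V/def2-TZVP gives -45.5 kcal/mol.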